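Put yourself in the forecaster's seat and look only at the two drawn molecules. The forecaster thought at once of a double hydrogen transfer. It reasoned that the alkane would hand two hydrogens to the two carbons of the double bond of the other molecule. The forecaster pictured a cyclic arrangement in which the two hydrogens would move more or less as a pair.

What can you read off the drawing yourself? Here is the whole step: `C[CH:4](C)[CH3:5].N/[CH:7]=[CH:3]\O>>C[C:4](C)=[CH2:5].N[CH2:7][CH2:3]O`. To fix the names, partner A is `C[CH:4](C)[CH3:5]`, which bears H4, C4, C5 and H5, and partner B is `N/[CH:7]=[CH:3]\O`, which bears C3 and C7. H4 sits on C4, the carbon that carries three methyl groups. H5 sits on C5, a methyl carbon next to C4. In the other molecule C3 carries the hydroxyl group and C7 carries the amino group. The bonds C4-H4 and C5-H5 break. The bonds C3-H4 and C7-H5 form. C4-C5 rises to a double bond, and C7-C3 drops to a single bond. Count the reacting atoms round the loop and you get a ring of six.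

How high should the barrier be? The forecaster reasoned that two strong bonds from carbon to hydrogen would have to be stretched at once. It thought that the new double bond in the alkane would not yet pay anything back at that point, while the old double bond would already be given up. The forecaster concluded that a transfer of this kind should be intrinsically costly. It assumed that the substituents would change this only mildly.

Where along the path should the saddle point lie? The forecaster judged that the double bond lost and the double bond gained would be of like strength, so that the overall reaction should be close to thermoneutral. It expected the transition state to be central.

And the two bonds to H4? The forecaster argued that H4 would leave a tertiary carbon, whose bond to hydrogen should be the weakest one in the alkane. It expected both C4-H4 and C3-H4 to be clearly stretched, and it guessed that the forming bond would be the longer of the two.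

Now to the calculation, starting with geometry. Follow H4 as it leaves the alkane. The optimised reactant has a C4-H4 distance of 1.11 Å at the reactant end of the path, and the saddle point has a C4-H4 distance of 1.32 Å at the transition state. On this breaking bond, the forecast of 1.38 Å for C4-H4 came out 0.06 Å too long, which counts as a hit. Where is H4 going? It is on its way to the carbon with the hydroxyl group, and the computed structure shows a C3-H4 distance of 1.41 Å. The forecast of 1.46 Å for C3-H4 came out 0.05 Å too long, which counts as a hit. The other hydrogen completes the ring, where you find a C5-H5 distance of 1.46 Å and a C7-H5 distance of 1.33 Å.

Lengths are one way to see a bond, bond orders another. A word on terms: by bond order is meant the Wiberg bond order in the IAO basis, by charge the IAO charge, at B3LYP-D3(BJ)/def2-SVP. For H4, C4-H4 has made 46% of its change in bond order at the transition state, and C3-H4 has made 45% of its change in bond order. For H5, C5-H5 has made 57% of its change in bond order, and C7-H5 has made 56% of its change in bond order. Over the whole set, the four forming and breaking bonds have made 51% of their change in bond order on average. As to the place of the saddle point on the path, the blind forecast that the transition state would be central holds: the saddle point is central.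

What does it cost to get there? You need a convention for the energies: the level is ωB97M-V/def2-TZVP//B3LYP-D3(BJ)/def2-SVP in the gas phase and the energies are given in electronic energy, unless something else is named; a barrier is counted from the separated molecules. Bending the two molecules into their shapes at the saddle point has its own price, and the electronic distortion energy of partner A at B3LYP-D3(BJ)/def2-SVP in the gas phase, 56.1 kcal/mol, is larger than that of partner B, 19.4 kcal/mol. Against that price stands an electronic interaction energy of -27.0 kcal/mol between the two distorted partners at the transition state at B3LYP-D3(BJ)/def2-SVP in the gas phase. The geometry level itself yields a barrier in electronic energy above the separated molecules at B3LYP-D3(BJ)/def2-SVP in the gas phase that comes to 48.4 kcal/mol. Between the two ends, the calculation finds a 5.2 kcal/mol reaction energy in electronic energy between the separate, relaxed molecules of the two sides at ωB97M-V/def2-TZVP//B3LYP-D3(BJ)/def2-SVP in the gas phase. At this level the reaction is more uphill than the forecaster's guess of close to thermoneutral. The climb you have been waiting for comes out as a barrier in electronic energy above the separated molecules at ωB97M-V/def2-TZVP//B3LYP-D3(BJ)/def2-SVP in the gas phase that comes to 57.5 kcal/mol. For that quantity, the blind forecast of 54.0 kcal/mol for the barrier in electronic energy above the separated molecules at ωB97M-V/def2-TZVP//B3LYP-D3(BJ)/def2-SVP in the gas phase came out 3.5 kcal/mol too low.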